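The forecaster's first thought went to the ring that two molecules close: `[CH:2]#[N+:9][S-:1].C[C:3](C)=[CH:5]C1CCC1>>C[C:3]1(C)[S:1][N:9]=[CH:2][C@@H:5]1C1CCC1`. As drawn, from left to right, this step is a 1,3-dipolar cycloaddition of a nitrile sulfide to an alkene. Partner A is `[CH:2]#[N+:9][S-:1]`, which bears S1, C2 and N9, and partner B is `C[C:3](C)=[CH:5]C1CCC1`, which bears C3 and C5. In partner A the nitrogen N9 carries the positive formal charge and S1 the negative one, with C2 at the far end of the chain. In partner B, C3 bears two methyl groups, while C5 bears a hydrogen and the cyclobutyl ring. Two bonds form, C2-C5 and S1-C3, while C5-C3 drops to a single bond and C2-N9 drops from a triple to a double bond. The product holds a five-membered ring in which S1 and N9 stand side by side.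

The forecaster reasoned that the alkene was electron-rich and that partner A was a reactive species. It expected this pairing to keep the purely electronic barrier down. The free-energy barrier should also pay for bringing two molecules together and freezing their rotations and translations. The forecaster reasoned that C2-C5 should be the tighter contact at the saddle point because C5 carried a single cyclobutyl group and C2 was the electrophilic end of partner A. The forecaster expected S1-C3 to stay longer because the sulfur was large, C3 bore two methyl groups and the finished bond would itself be long. The forecaster reasoned that both contacts would remain extended relative to the product, and that both partners would stay close to their starting forms. It concluded that the transition state should be early.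

Now to the calculation, and to the saddle point itself. The path has a single stage, and the saddle point carries a single imaginary frequency of 342i cm-1. The optimised structure has a C2-C5 distance of 2.20 Å at the transition state. The forecast of 2.20 Å for C2-C5 came out exactly right, which counts as a hit. Turning to the sulfur end of the new ring, the same structure shows an S1-C3 distance of 2.96 Å. The forecast of 2.70 Å for S1-C3 came out 0.26 Å too short. Set beside these contacts, the finished ring has a C2-C5 distance of 1.52 Å at the product end of the path and an S1-C3 distance of 1.88 Å. Across the saddle point the atoms move along both contacts: C2-C5 makes up 83% of the stretching of the two forming bonds in the imaginary mode, and S1-C3 makes up 17% of the stretching of the two forming bonds in the imaginary mode.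

The next question needs a yardstick: by bond order is meant the Wiberg bond order in the IAO basis, by charge the IAO charge, at B3LYP-D3(BJ)/def2-SVP. How far have the bonds come? The saddle point has a C2-C5 bond order of 0.29 at the transition state and an S1-C3 bond order of 0.19. Inside the two partners, the old bonds show a C2-N9 bond order of 2.23 and a C5-C3 bond order of 1.58. Measured against the whole path, C2-C5 has made 30% of its change in bond order, and S1-C3 has made 21% of its change in bond order. One figure compares the two new bonds directly: the saddle point has a synchronicity of 0.83 at the transition state. On average the two forming bonds stand at 25% of their change in bond order at the transition state. The blind forecast that the transition state would be early holds: the saddle point is early.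

Next comes the flow of charge between the two molecules. Partner A has taken up 0.07 e of charge at the transition state, and partner B has given up 0.07 e of charge at the transition state. On S1 the calculation sets a charge of -0.10 e on S1 at the reactant end of the path beside a charge of -0.04 e on S1 at the transition state. On the alkene side, C3 carries a charge of 0.04 e on C3 at the reactant end of the path and a charge of 0.06 e on C3 at the transition state.

That leaves the energy, the question a chemist planning this step cares about. Energies are given in free energy (harmonic, 1 atm) at ωB97M-V/def2-TZVP//B3LYP-D3(BJ)/def2-SVP in the gas phase, unless something else is named, and a barrier is counted from the separated molecules. Both molecules have to bend toward their shapes at the saddle point, and that bending has a price. The electronic distortion energy of partner A at B3LYP-D3(BJ)/def2-SVP in the gas phase, 13.2 kcal/mol, is larger than that of partner B, 6.9 kcal/mol. Once bent, the two molecules meet, and the balance of the whole encounter is this: the 13.2 kcal/mol of electronic energy to distort partner A, the 6.9 kcal/mol of electronic energy to distort partner B and the electronic interaction energy of -14.8 kcal/mol between them add up to the barrier of 5.3 kcal/mol in electronic energy above the separated molecules at B3LYP-D3(BJ)/def2-SVP in the gas phase. A solvent can be tried on the same structures. Going from the gas phase to the SMD (solvation model based on density) continuum model of toluene at B3LYP-D3(BJ)/def2-SVP, in electronic energy, raises the barrier, counted from the separated molecules, by 1.9 kcal/mol. For a second solvent, going from the gas phase to the SMD (solvation model based on density) continuum model of acetonitrile at B3LYP-D3(BJ)/def2-SVP, in electronic energy, raises the barrier, counted from the separated molecules, by 2.5 kcal/mol. The far end of the step comes to a -34.7 kcal/mol reaction energy in free energy (harmonic, 1 atm) between the separate, relaxed molecules of the two sides at ωB97M-V/def2-TZVP//B3LYP-D3(BJ)/def2-SVP in the gas phase. The climb itself remains, and it can be compared across several methods on one set of structures. The barrier in free energy (harmonic, 1 atm) above the separated molecules in the gas phase, always with the saddle point and the minima on both sides as optimised at B3LYP-D3(BJ)/def2-SVP, comes to 17.7 kcal/mol at B3LYP-D3(BJ)/def2-SVP, 17.4 kcal/mol at B3LYP-D3(BJ)/6-31G(d), 21.8 kcal/mol at M06-2X/6-311+G(d,p), 22.6 kcal/mol at ωB97X-D/6-311+G(d,p) and 22.8 kcal/mol at ωB97M-V/def2-TZVP. The blind forecast of 25.0 kcal/mol for the barrier in free energy (harmonic, 1 atm) above the separated molecules at ωB97M-V/def2-TZVP//B3LYP-D3(BJ)/def2-SVP in the gas phase came out 2.2 kcal/mol too high.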